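Student: How high is the barrier when `C=[C:6]([OH:5])[C:3](C)(C)[N:7]=O` splits into `C=C=C(C)C` and `O=NO`, and what does the saddle point look like?

Tutor: Let me take you through what somebody expected who saw only the drawings. The forecaster thought at once of the small ring of reacting atoms and expected that such an arrangement would make the exchange of bonds costly. The forecaster reasoned that the bond from the tertiary carbon to the nitroso nitrogen should give way readily. It reasoned that the cost would come mainly from pulling the hydroxyl oxygen off a vinylic carbon, a bond that it thought to be stiffened by conjugation of the oxygen lone pair with the double bond. The forecaster judged the products to be costly to make, and from that it inferred that the barrier should be high. The same reasoning made it expect a saddle point that would look like the products. It expected C6-O5 to be strongly stretched there and O5-N7 to be fairly well developed. With both breaking bonds expected to be far gone, the forecaster judged the transition state to be late.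

Now read the drawings yourself. In the reactant, O5 is the hydroxyl oxygen on C6, and N7 is the nitroso nitrogen on C3, which also bears two methyl groups. Between reactant and products O5-N7 forms, while C3-N7 breaks and C6-O5 breaks. C3-C6 rises to a double bond, so C6 becomes the middle carbon of two cumulated double bonds. The reacting atoms C6, O5, N7 and C3 make up a ring of four atoms at the saddle point.

The energies are electronic energies at B3LYP-D3/TZVP in the gas phase, each side as the set optimised it, each molecule on its own: the energies and the saddle point come from the RGD1 data set, which assigned the saddle point to this reaction with a trained classifier and reports no path followed from it at a DFT level. Ours are the bond orders (Wiberg, IAO basis) and the IAO charges, at B3LYP-D3(BJ)/def2-SVP on the set's geometries.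

Begin with the new bond. The optimised saddle point has an O5-N7 distance of 1.91 Å at the transition state. On this distance, the forecast of 1.75 Å for O5-N7 is 0.16 Å shorter than the calculated value. Next comes the bond that ties the hydroxyl oxygen to the vinylic carbon, and here the geometry shows a C6-O5 distance of 2.09 Å. The forecast of 1.90 Å for C6-O5 is 0.19 Å shorter than the calculated value. The third side of the ring has a C3-N7 distance of 2.17 Å.

Lengths are one view and bond orders another. For the two breaking bonds, the bond order of C3-N7 at the transition state, 0.33, and that of C6-O5, 0.29, are about the same. The carbon-carbon side of the ring carries a bond order of 1.39 for C3-C6 at the transition state. How far has each bond come? In shares of the change, C6-O5 has made 72% of its change in bond order, and O5-N7 has made 44% of its change in bond order. At the transition state, O5-N7 is less advanced than C6-O5. Over the whole ring, the three forming and breaking bonds have made 60% of their change in bond order on average at the transition state. As to the look of the saddle point, the blind forecast that the transition state would be late holds: this is a late transition state.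

That leaves the energies. The calculation finds a 31.0 kcal/mol reaction energy. For the way back there is a reverse barrier of 34.6 kcal/mol above the separate products. In the forward direction the climb comes out as a 65.5 kcal/mol barrier above the reactant. Your question about the height: the blind forecast of 70.0 kcal/mol for the barrier lies 4.5 kcal/mol over the calculated value.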